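I begin with what is drawn: `C/[C:3](=[N:5]\c1ccc(Br)cc1)[O:9][c:2]1ccccc1>>C[C:3]([N:5](c1ccc(Br)cc1)[c:2]1ccccc1)=[O:9]`. On the left, C3 carries a methyl group. It is also bound to O9 and N5. O9 links C3 to C2, and C2 belongs to a plain phenyl ring. N5 carries a para-bromophenyl ring. On the right, that ring stays on N5, the methyl group stays on C3, and the phenyl ring has moved. So C2 is the atom that travels. C2-N5 forms. C2-O9 breaks. In the drawing, C3-N5 drops to a single bond and O9-C3 rises to a double bond. I commit to that bookkeeping and go on.

The step drawn here, read from left to right, is a Chapman rearrangement.

What can the structures alone suggest? The forecaster pictured the nitrogen lone pair attacking C2, with O9 as the leaving group. It reasoned that the bromophenyl ring on N5 would make that lone pair less available. The forecaster thought that the unsubstituted phenyl ring would give the incoming nitrogen a poor welcome. It argued that the energy of forming the carbonyl would come mostly after the transition state. The forecaster concluded that these factors would all push the barrier up. It expected C2-N5 to run slightly ahead of C2-O9. The transition state should sit roughly midway between the two ends, with partial bonds of comparable length. The path should run as one continuous stage.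

Now I follow the path myself. What follows is electronic energy at B3LYP-D3(BJ)/def2-SVP in the gas phase wherever nothing else is named, with each barrier counted from the minimum at the reactant end of the path. Also, by bond order is meant the Wiberg bond order in the IAO basis.

I fix my eye on C2 and its two partners, N5 and O9. 1% into the stretch of the path in which the bonds change, the electronic energy at B3LYP-D3(BJ)/def2-SVP in the gas phase stands at 20.6 kcal/mol above the minimum at the reactant end of the path; C2-N5 is 2.23 Å long (bond order 0.06), C2-O9 is 1.44 Å long (0.92).

Where does the transition state lie? The transition state comes at 44% of the stretch of the path in which the bonds change. The blind forecast that the transition state would be central holds: judged by how far the bond changes have come, the transition state is central.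

How high is that saddle point? The calculation finds a barrier in electronic energy above the minimum at the reactant end of the path at B3LYP-D3(BJ)/def2-SVP in the gas phase that comes to 42.1 kcal/mol. Beside it stands a barrier in electronic energy above the minimum at the reactant end of the path at ωB97M-V/def2-TZVP//B3LYP-D3(BJ)/def2-SVP in the gas phase that comes to 43.6 kcal/mol. The blind forecast of 38.0 kcal/mol for the barrier in electronic energy above the minimum at the reactant end of the path at B3LYP-D3(BJ)/def2-SVP in the gas phase lies 4.1 kcal/mol under the calculated value.

Do the two bonds at C2 change together or one after the other? C2-N5 reaches half of its change at 45% of the stretch of the path in which the bonds change, and C2-O9 reaches half of its change at 46% of that stretch. Now the sequence: the blind forecast that C2-N5 would change before C2-O9 along the path stays open: the calculation does not settle it. The forecast that the path would run in one stage holds: along the path the bonds change in one stage.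

I go on along the path and check C2-O9 once more, with C2-N5 beside it. 73% into the stretch of the path in which the bonds change, the electronic energy at B3LYP-D3(BJ)/def2-SVP in the gas phase stands at 23.7 kcal/mol above the minimum at the reactant end of the path; C2-N5 is 1.63 Å long (bond order 0.84), C2-O9 is 2.06 Å long (0.14).

At 73% of that stretch the path is not yet at its end: the energy there lies 39.0 kcal/mol above the minimum at the product end of the path. The calculation gives a -15.3 kcal/mol reaction energy in electronic energy between the minima at the two ends of the path at B3LYP-D3(BJ)/def2-SVP in the gas phase.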